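How high is the barrier when the tolyl ring swings through the plane of the pyrazole? Let us begin with the drawing.

`COc1ccccc1Oc1ccc([C@H]2S[C@@H](C)C(=O)[NH:6][c:4]3c2c(C)[n:8][n:9]3-[c:7]2[cH:2]ccc[c:3]2[CH3:5])cc1`

Read it from the left. A methoxyphenyl group is tied through an ether oxygen to a benzene ring, and that ring sits on the carbon next to sulfur in a seven-membered lactam. The lactam ring is fused to a pyrazole, and the pyrazole nitrogen N9 carries the tolyl ring through C7. The bond N9-C7 is the moving part, and the rest of the molecule rides along. No bond forms or breaks: this is the passage of two joined aromatic rings through one plane. Of the four atoms beside the axis, N8 is bare, C4 belongs to a fused ring, C2 bears a hydrogen and C3 bears a methyl group. A second flat form, C4 beside C3, was left out.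

Working from the drawing alone, the forecaster saw that each ring has a crowded flank and a bare flank, and judged that pairing small against large on both sides made this the easier of the flat passages. The forecaster reckoned the methyl group would slide past the lone pair of N8 at little cost, since the five-membered ring splays its substituents apart, the methyl can bend away, and its hydrogens may even feel a weak attraction to N8. The harder contact, in the forecaster's view, lay on the other side, where H2 runs into H6 and the lactam nitrogen, held rigidly by the fused seven-membered ring. Some relief was allowed for, as the forecaster let that nitrogen pyramidalise a little and the angles at N9 and C7 open. Flattening, the forecaster added, recovers some conjugation between the rings and trims the barrier, while a weak contact between H6 and the aryl face at the twisted start puts a little back. Adding these up, the forecaster settled on a modest barrier, well below what the methyl passing the lactam side would cost. With substituents flanking the bond on both rings, the forecaster pictured a strongly twisted start that stops short of square.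

Now turn to the calculation, and keep its terms in view. All of this is for the gas phase, in electronic energy, with barriers taken from the minimum where the turn starts. No DFT was run here: OrbMol v2 is a neural network potential fitted to ωB97M-V/def2-TZVPD data; only one starting conformer was followed. The tolyl ring must cross a 7.8 kcal/mol barrier on its way through. Start and end differ by 0.2 kcal/mol and count as level. Follow the geometry along the path. The twist about N9-C7 goes from about 60° at the start to 3° at the saddle point and to about 60° at the end. At the saddle point C4 faces C2 and N8 faces C3. The torsion C4-N9-C7-C3 measures 177° at the saddle point. Now take the contacts on each flank. H6···H2 closes to 2.06 Å at the saddle point. N8···H5 at 2.50 Å is the closest contact on its side at the saddle point. Look at the hinge next. N9-C7 reads 1.43 Å at the saddle point, against 1.42 Å at the start and 1.42 Å at the end. The angle N8-N9-C7 is 121° at the start, 119° at the saddle point and 121° at the end. Bring the forecaster back and hold each call against the calculation. For the barrier the guess was 8.0 kcal/mol, 0.2 kcal/mol too high. On the twist at the start the forecaster said 68°, which is about 8° too wide.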